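`C[C:8]([CH:9]=[CH2:1])=[CH2:7].O=[N+]([O-])[CH:4]=[CH2:5]`

Six atoms carry all the change, and at the saddle point they form a ring of six: C1, C9, C8, C7, C5, C4. The shape there is exo. The diene is `C[C:8]([CH:9]=[CH2:1])=[CH2:7]`, with the methyl group on C8. The other molecule is `O=[N+]([O-])[CH:4]=[CH2:5]`, with the nitro group on C4.

Reading the bonds off the drawings: C1-C4 forms and C7-C5 forms. C1-C9 drops to a single bond, C8-C7 drops to a single bond, C4-C5 drops to a single bond. C9-C8 rises to a double bond. What comes out is `C[C:8]1=[CH:9][CH2:1][C@H:4]([N+](=O)[O-])[CH2:5][CH2:7]1`, a cyclohexene that has the nitro group on C4 and the methyl group on C8 of the new double bond.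

Note to self on how the numbers were made: the saddle point and the minima on both sides were optimised at B3LYP-D3(BJ)/def2-SVP, and each other level is a single point on those structures. Convention for everything below: energies are given in electronic energy at B3LYP-D3(BJ)/def2-SVP in the gas phase, unless something else is named, and a barrier is counted from the separated molecules.

Questions to keep in mind. How high is the barrier at the level of the geometries? What do the other two levels give for the same saddle point? What does the dispersion term do to the barrier?

Barriers, one level after another. The level of the geometries gives a barrier in electronic energy above the separated molecules at B3LYP-D3(BJ)/def2-SVP in the gas phase that comes to 8.4 kcal/mol. Leaving the dispersion term out, I get a barrier in electronic energy above the separated molecules at B3LYP/def2-SVP//B3LYP-D3(BJ)/def2-SVP in the gas phase that comes to 16.4 kcal/mol. The third level yields a barrier in electronic energy above the separated molecules at ωB97X-D/def2-TZVP//B3LYP-D3(BJ)/def2-SVP in the gas phase that comes to 16.0 kcal/mol.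

Reaction energies, same order. The calculation finds a reaction energy in electronic energy between the separate, relaxed molecules of the two sides at B3LYP-D3(BJ)/def2-SVP in the gas phase that comes to -51.8 kcal/mol. Next comes a reaction energy in electronic energy between the separate, relaxed molecules of the two sides at B3LYP/def2-SVP//B3LYP-D3(BJ)/def2-SVP in the gas phase that comes to -44.7 kcal/mol. Then there is a reaction energy in electronic energy between the separate, relaxed molecules of the two sides at ωB97X-D/def2-TZVP//B3LYP-D3(BJ)/def2-SVP in the gas phase that comes to -51.0 kcal/mol.

Now the shifts. For the dispersion term: at B3LYP-D3(BJ)/def2-SVP, in electronic energy, the D3(BJ) dispersion term lowers the barrier, counted from the separated molecules, by 8.0 kcal/mol. For the third level: set against B3LYP-D3(BJ)/def2-SVP, ωB97X-D/def2-TZVP//B3LYP-D3(BJ)/def2-SVP raises the barrier, counted from the separated molecules, by 7.6 kcal/mol, both in electronic energy in the gas phase.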